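How high is the barrier of this step, `C/[C:2](CC#N)=[S+:8]\[O-:6].COC(=O)[CH:7]=[CH2:9]>>COC(=O)[C@H:7]1[C@@:2](C)(CC#N)[S:8][O:6][CH2:9]1`, and what margin do I keep on a further step of its kind?

Let me start with the bonds to be made: C2-C7 and O6-C9 have to form, while C2-S8 and C7-C9 each drop to a single bond. The step drawn here, read from left to right, is a 1,3-dipolar cycloaddition of a sulfine (a thiocarbonyl oxide) to an alkene. This sulfine has two forms, and this step starts from the one with the larger group on carbon across from the oxygen; its barrier and reaction energy count from that form alone.

In the sulfine, C2 carries a methyl group and a cyanomethyl group and is double-bonded to S8. S8 bears a formal positive charge, and O6, its one other neighbour, bears a formal negative charge. The dipole is the chain C2, S8, O6, with C2 and O6 as its ends. The alkene is a methyl ester: C7 carries one hydrogen and the methoxycarbonyl group, and C9 is a terminal methylene carbon.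

New in the product is a ring of five atoms, running S8, O6, C9, C7, C2 and back to S8, in which the formal charges on S8 and O6 are gone. C2 now bears S8, C7, the methyl group and the cyanomethyl group, and C7 bears the ester group, one hydrogen, C2 and C9; both are stereocentres.

The two barriers are taken from the separated molecules; one level serves throughout, B3LYP-D3(BJ)/def2-SVP, for geometries and harmonic frequencies too; free energies are for ideal gases at 1 atm each, 298.15 K; in this class two molecules meet at the saddle point. A Gibbs free energy of activation adds to the electronic barrier the changes in zero-point energy, thermal enthalpy and, times minus the temperature, entropy. In electronic energy the barrier is 8.0 kcal/mol, in free energy 23.1 kcal/mol: this step's correction comes to +15.1 kcal/mol. Taken alone the entropy term amounts to +14.3 kcal/mol; joining two freely moving molecules into one unit at the saddle point trades translation and rotation for vibration. In the 491 steps counted for this class the median correction is +14.9 kcal/mol, four in five from +14.0 kcal/mol to +15.8 kcal/mol; this step's correction lies inside that range. With only the electronic barrier of a further step in hand: add 14.9 kcal/mol, keep 0.9 kcal/mol as margin; at least four of five counted steps lay inside. Tried on this step: 8.0 kcal/mol and 14.9 kcal/mol add up to 22.9 kcal/mol; the calculation gives 23.1 kcal/mol: 0.2 kcal/mol off, inside the margin. The def2-SVP basis is too small for the bonds of oxidised sulfur. This step's electronic barrier is better taken from ωB97M-V/def2-TZVP, which on the same geometries gives 19.2 kcal/mol.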